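A hydrogen, an oxygen, a methyl group and a substituted carbon all sit on one nitrogen in the reaction `C=C[C@H](O)[N@@H+:8]([O-:2])[CH3:9]>>C=CC(O)[NH:8][O:2][CH3:9]`. A class here gathers steps in which the same bonds change; in this step a carbon-oxygen bond forms and a carbon-nitrogen bond breaks; its fellow members are steps that start from one molecule, from a public data set, recomputed here. The class takes in which changing bonds share an atom and leaves out all else in a structure; in size the members go up to 10 non-hydrogen atoms.

The reactant is an amine oxide, with its two formal charges drawn on neighbouring atoms: N8 is positive and O2 is negative. O2 has N8 as its single bonding partner. The substituted carbon on N8 bears one hydrogen, a hydroxyl group and a vinyl group, and the drawing gives it a defined configuration. N8 has a defined configuration in the drawing too, with four different groups around it. C9 is a plain methyl carbon with three hydrogens, and N8 is the one heavy atom attached to it. C9 and O2 are both attached to N8, which puts the migrating carbon and the receiving oxygen on the same atom at the start. Two bonds change in this step: C9-N8 breaks and C9-O2 forms. The product `C=CC(O)[NH:8][O:2][CH3:9]` is neutral, with no formal charge on any atom. Its new bond is C9-O2, which gives O2 a methyl group, and N8 now bears a hydrogen, O2 and the substituted carbon.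

In this class one molecule passes through the saddle point; its barriers here are measured from the minimum at the reactant end of the path, at B3LYP-D3(BJ)/def2-SVP, on that level's own geometries and harmonic frequencies, the gas ideal at 1 atm, 298.15 K. The Gibbs free energy of activation is the electronic barrier plus the changes in zero-point energy and thermal enthalpy, plus the entropy term, which is minus the temperature times the change in entropy. This step's barrier is 63.5 kcal/mol in electronic energy and 60.7 kcal/mol in free energy: a correction of -2.8 kcal/mol. One molecule keeps its translation and nearly all its rotation: the entropy term alone comes to -0.5 kcal/mol. Over 137 counted steps of the class: a median correction of -2.3 kcal/mol, -3.4 kcal/mol to -0.6 kcal/mol for four in five; this step's correction lies inside that range. For a further step of the class: its electronic barrier less 2.3 kcal/mol, margin 1.7 kcal/mol: enough in at least four of five counted steps. The rule's answer for this step is 61.2 kcal/mol, the calculated barrier 60.7 kcal/mol; they part by 0.5 kcal/mol: inside the margin.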